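The forecaster saw a drawing and a list of changing bonds: `C/[N:3]=[C:6](\N)N[NH:7][C:1](=O)O>>C[N:3]([C:1](=O)O)[C:6]1(N)N[NH:7]1`. It saw no energy, no distance and no bond order from the calculation. In the reactant, N3 carries the methyl group and is double-bonded to C6. C6 also bears an amino group and an inner nitrogen, and that inner nitrogen is joined to N7. N7 carries C1, the carbon of a carboxyl group. In the product, C1 sits on N3, and C6, N7 and the inner nitrogen make a three-membered ring. Two bonds form, N7-C6 and C1-N3. One bond breaks, N7-C1, and C6-N3 drops to a single bond.

The forecaster reasoned that C1 would have to shuttle from N7 to N3 across the chain of atoms between them. It argued that this shuttle would force a small angle at C1 and a poor approach of the lone pair on N3. It also expected the ring closure to turn a planar, conjugated reactant into a saturated ring holding two nitrogens. The forecaster judged that the product would lose all of that conjugation and be costly to build. It reasoned that a step this uphill should give a transition state that looks like the product. The forecaster concluded that the transition state would be late, with the ring mostly closed and N7-C1 mostly broken. Both forming bonds, N7-C6 and C1-N3, should then be somewhat stretched beyond their final lengths. The forecaster expected the barrier to carry the cost of the awkward shuttle and the cost of the ring at once.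

Now to the calculation. Unless something else is named, an energy here is an electronic energy at ωB97M-V/def2-TZVP on geometries from B3LYP-D3(BJ)/def2-SVP in the gas phase, and a barrier is counted from the minimum at the reactant end of the path. For the step as a whole it gives a reaction energy in electronic energy between the minima at the two ends of the path at ωB97M-V/def2-TZVP//B3LYP-D3(BJ)/def2-SVP in the gas phase that comes to 25.1 kcal/mol. The climb comes out as a barrier of 63.9 kcal/mol in electronic energy above the minimum at the reactant end of the path at ωB97M-V/def2-TZVP//B3LYP-D3(BJ)/def2-SVP in the gas phase. The blind forecast of 58.0 kcal/mol for the barrier in electronic energy above the minimum at the reactant end of the path at ωB97M-V/def2-TZVP//B3LYP-D3(BJ)/def2-SVP in the gas phase came out 5.9 kcal/mol too low.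

What moves at the transition state? The optimised structure has a single imaginary frequency of 531i cm-1. Of the stretching of the three forming and breaking bonds in the imaginary mode, N7-C1 makes up 57%; of the stretching of the three forming and breaking bonds in the imaginary mode, N7-C6 makes up 35%.

Now the distances, beginning with the bond that closes the ring. In the calculation the structure shows an N7-C6 distance of 1.89 Å at the transition state, set against an N7-C6 distance of 1.45 Å at the product end of the path. The blind forecast of 1.85 Å for N7-C6 at the transition state came out 0.04 Å too short, which counts as a hit.

Turning to the new bond at N3, the computed structure has a C1-N3 distance of 1.51 Å, with a C1-N3 distance of 1.37 Å at the product end of the path to compare. The blind forecast of 1.90 Å for C1-N3 at the transition state came out 0.39 Å too long.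

The third bond on the list is N7-C1, the one that breaks. The calculation has an N7-C1 distance of 1.38 Å at the reactant end of the path and an N7-C1 distance of 1.99 Å at the transition state.

Distances alone leave open how far each bond has come, and bond orders and charges can speak to that. Here, by bond order is meant the Wiberg bond order in the IAO basis, by charge the IAO charge, at B3LYP-D3(BJ)/def2-SVP. The computed transition state carries a bond order of 0.32 for N7-C6 at the transition state, a bond order of 0.83 for C1-N3 and a bond order of 0.38 for N7-C1. The double bond of the drawing between N3 and C6 shows a bond order of 1.23 for C6-N3.

The charges on the two nitrogens belong here too. The calculation has -0.26 e on N7 at the reactant end of the path against -0.50 e on N7 at the transition state. For the other nitrogen it has -0.40 e on N3 at the reactant end of the path against -0.21 e on N3 at the transition state.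

That leaves the position of the transition state along the path. N7-C6 stands at 34% of its change in bond order. C1-N3 stands at 71% of its change in bond order. N7-C1 stands at 66% of its change in bond order. On average the three forming and breaking bonds stand at 57% of their change in bond order. The blind forecast that the transition state would be late does not hold: the transition state is central.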